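`[CH2:9]=[N+:8]=[N-:6].CC(=O)OC[C:4]1=[CH:3]CCC1`

How high is the barrier of this step, when I keep seeing several different numbers quoted for it?

Begin with the ring of five reacting atoms in which the bonds change, C9, N8, N6, C3 and C4, in the step as drawn: `[CH2:9]=[N+:8]=[N-:6].CC(=O)OC[C:4]1=[CH:3]CCC1>>CC(=O)OC[C@@:4]12CCC[C@@H:3]1[N:6]=[N:8][CH2:9]2`. The step drawn here, read from left to right, is a 1,3-dipolar cycloaddition of a diazo compound to an alkene. The diazo compound brings C9, N8 and N6. The ring alkene brings C4 and C3, and C4 carries the side chain with the ester group. Reading across the arrow, C9-C4 and N6-C3 are the two new bonds. C4-C3 drops to a single bond, and C9-N8 drops to a single bond as well. In the product, C4 and C3 are shared by the old carbon ring and the new ring.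

So there is one saddle point to ask about. How high does it stand above the two separate molecules? And what happens to that height each time the kind of energy changes?

We need a starting convention. Energies are given in electronic energy at ωB97M-V/def2-TZVP//B3LYP-D3(BJ)/def2-SVP in the gas phase and a barrier is counted from the separated molecules, unless something else is named. On that footing, the saddle point stands at a barrier of 16.7 kcal/mol above the separated molecules, in electronic energy at ωB97M-V/def2-TZVP//B3LYP-D3(BJ)/def2-SVP in the gas phase.

Now bring in the vibrations, one kind of energy at a time. Where does the saddle point stand once zero-point energy is included? The answer is a barrier of 18.8 kcal/mol above the separated molecules, in electronic energy with zero-point energy at ωB97M-V/def2-TZVP//B3LYP-D3(BJ)/def2-SVP in the gas phase. The same step can also be followed at the geometry level. At B3LYP-D3(BJ)/def2-SVP in the gas phase, electronic energy with zero-point energy in place of electronic energy raises the barrier, counted from the separated molecules, by 2.1 kcal/mol.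

Enthalpy is the next kind to place, and for it the calculation has a barrier of 17.7 kcal/mol above the separated molecules, in enthalpy at ωB97M-V/def2-TZVP//B3LYP-D3(BJ)/def2-SVP in the gas phase. At B3LYP-D3(BJ)/def2-SVP in the gas phase, enthalpy in place of electronic energy moves the barrier, counted from the separated molecules, by 1.0 kcal/mol: the two values count as about the same.

Then comes free energy, where the calculation has a barrier of 31.4 kcal/mol above the separated molecules, in free energy (harmonic, 1 atm) at ωB97M-V/def2-TZVP//B3LYP-D3(BJ)/def2-SVP in the gas phase. At B3LYP-D3(BJ)/def2-SVP in the gas phase, free energy (harmonic, 1 atm) in place of electronic energy raises the barrier, counted from the separated molecules, by 14.7 kcal/mol.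

What about the softest vibrations? The treatment of low modes after Grimme gives each vibration an entropy between that of a harmonic oscillator and that of a free rotor, the softer the vibration the closer to the rotor, while zero-point energy and enthalpy stay harmonic. Applied to this saddle point, it gives a barrier of 31.4 kcal/mol above the separated molecules, in free energy (low modes after Grimme, 1 atm) at ωB97M-V/def2-TZVP//B3LYP-D3(BJ)/def2-SVP in the gas phase.

The standard state is the remaining choice. With the harmonic treatment, the new standard state gives a barrier of 29.5 kcal/mol above the separated molecules, in free energy (harmonic, 1 M) at ωB97M-V/def2-TZVP//B3LYP-D3(BJ)/def2-SVP in the gas phase. At B3LYP-D3(BJ)/def2-SVP in the gas phase, free energy (harmonic, 1 M) in place of electronic energy raises the barrier, counted from the separated molecules, by 12.8 kcal/mol. With the low-mode treatment, the calculation has a barrier of 29.5 kcal/mol above the separated molecules, in free energy (low modes after Grimme, 1 M) at ωB97M-V/def2-TZVP//B3LYP-D3(BJ)/def2-SVP in the gas phase.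

Where does the step lead? The step ends with a -28.1 kcal/mol reaction energy between the minima at the two ends of the path, in electronic energy at B3LYP-D3(BJ)/def2-SVP in the gas phase. The same step has a -35.3 kcal/mol reaction energy between the minima at the two ends of the path, in electronic energy at ωB97M-V/def2-TZVP//B3LYP-D3(BJ)/def2-SVP in the gas phase.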